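Which groups sit on and next to the reacting atoms of `[BH3-:8][NH3+:1].C[C@@H](c1ccccc1F)[CH:7]=[O:6]>>[BH2:8][NH2:1].C[C@@H](c1ccccc1F)[CH2:7][OH:6]`?

As drawn, from left to right, this step is a transfer of two hydrogens from an amine borane to a carbonyl group.

On the first molecule, N1 holds three hydrogens and carries the formal positive charge, while B8 holds three hydrogens and carries the formal negative charge. H1 is one of the hydrogens on N1, and H8 is one of those on B8.

What stands at the carbonyl group? C7 holds one hydrogen and the double bond to O6. Its remaining bond goes to a stereocentre carbon that bears a methyl group, a hydrogen and a phenyl ring with a fluorine ortho to that bond.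

Which bonds change? H8 passes from B8 to C7: B8-H8 breaks and H8-C7 forms. H1 passes from N1 to O6: H1-N1 breaks and H1-O6 forms. C7-O6 drops to a single bond.

What do the products carry? The alcohol has two hydrogens on C7 and a hydroxyl group at O6. The other product has two hydrogens each on B8 and N1, with no formal charge on either atom.

No structure was relaxed in a solvent model: each such model acts on the gas-phase geometries as they are; the zero of every barrier is the separated molecules; barriers are told in electronic energy, at B3LYP-D3(BJ)/def2-SVP. This step has a barrier of 6.9 kcal/mol in a conductor-like polarizable continuum model of acetonitrile and one of 8.2 kcal/mol in the SMD (solvation model based on density) continuum model of acetonitrile; that makes a shift of +1.3 kcal/mol. Taking the 292 counted steps of the class together, the median of the shifts is +1.4 kcal/mol, and +1.1 kcal/mol to +1.6 kcal/mol is the span of eight in ten; this step, itself counted, lies within that span. Turning to a further step of this class, its barrier in the conductor-like model of acetonitrile plus 1.4 kcal/mol stands for the one in the SMD model of acetonitrile; the margin on that is 0.3 kcal/mol, the span's greatest distance from the median; that margin is on the change of model alone. On the present step 6.9 kcal/mol plus 1.4 kcal/mol comes out at 8.3 kcal/mol, and the calculation in the SMD model of acetonitrile has 8.2 kcal/mol; the gap, 0.1 kcal/mol, lies inside the margin; the barrier in the conductor-like model of acetonitrile, left as it is, lies 1.3 kcal/mol from the value computed in the SMD model of acetonitrile.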